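`CCOC(=O)[N-:5]/[N+:3](C)=[N:4]/C.FC(F)(F)[C:1]#[CH:2]`

How far does the barrier of this step depend on the level of theory?

Begin with the ring in which the bonds change: at the saddle point the reacting atoms N3, N4, N5, C1 and C2 form a ring of five atoms, and the step as drawn is `CCOC(=O)[N-:5]/[N+:3](C)=[N:4]/C.FC(F)(F)[C:1]#[CH:2]>>CCOC(=O)[N:5]1[N:3](C)[N:4](C)[CH:2]=[C:1]1C(F)(F)F`.

The step drawn here, read from left to right, is a 1,3-dipolar cycloaddition of an azimine to an alkyne.

Look at the partners one at a time. In `CCOC(=O)[N-:5]/[N+:3](C)=[N:4]/C` the chain runs N5, N3, N4, with a formal negative charge on N5, a formal positive charge on N3 and a double bond from N3 to N4. N3 and N4 each bear a methyl group, and N5 bears the ethoxycarbonyl group. In `[CH:2]#[C:1]C(F)(F)F` a triple bond joins C1, which bears the trifluoromethyl group, to C2, which bears hydrogen. Reading across the arrow, N4-C2 forms, N5-C1 forms, N4-N3 drops to a single bond and C2-C1 drops to a double bond. The product `CCOC(=O)N1C(C(F)(F)F)=CN(C)N1C` is a ring of five atoms with no formal charge.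

The saddle point and the minima on both sides were optimised at B3LYP-D3(BJ)/def2-SVP, and every other level is a single point on those geometries. How high does the saddle point lie at each level? How much energy separates the two sides of the step? And how large is each shift against the level of the geometries?

What follows is electronic energy at B3LYP-D3(BJ)/def2-SVP in the gas phase wherever nothing else is named, with each barrier counted from the separated molecules. The geometries' own level places the saddle point at a barrier of 2.0 kcal/mol in electronic energy above the separated molecules at B3LYP-D3(BJ)/def2-SVP in the gas phase. The first single point brings a barrier of 8.1 kcal/mol in electronic energy above the separated molecules at B3LYP-D3(BJ)/def2-TZVP//B3LYP-D3(BJ)/def2-SVP in the gas phase. Next stands a barrier of 6.6 kcal/mol in electronic energy above the separated molecules at PBE0-D3(BJ)/def2-TZVP//B3LYP-D3(BJ)/def2-SVP in the gas phase. The third single point brings a barrier of 7.7 kcal/mol in electronic energy above the separated molecules at ωB97M-V/def2-TZVP//B3LYP-D3(BJ)/def2-SVP in the gas phase. The fourth shows a barrier of 8.2 kcal/mol in electronic energy above the separated molecules at ωB97X-D/6-311+G(d,p)//B3LYP-D3(BJ)/def2-SVP in the gas phase. The last of the series has a barrier of 3.5 kcal/mol in electronic energy above the separated molecules at M06-2X/6-31G(d)//B3LYP-D3(BJ)/def2-SVP in the gas phase.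

Now the two ends of the step, the separated molecules and the product. The calculation finds a reaction energy in electronic energy between the separate, relaxed molecules of the two sides at B3LYP-D3(BJ)/def2-SVP in the gas phase that comes to -68.0 kcal/mol. In the same order of levels, the first two single points show a reaction energy in electronic energy between the separate, relaxed molecules of the two sides at B3LYP-D3(BJ)/def2-TZVP//B3LYP-D3(BJ)/def2-SVP in the gas phase that comes to -57.4 kcal/mol and a reaction energy in electronic energy between the separate, relaxed molecules of the two sides at PBE0-D3(BJ)/def2-TZVP//B3LYP-D3(BJ)/def2-SVP in the gas phase that comes to -66.9 kcal/mol. The next two show a reaction energy in electronic energy between the separate, relaxed molecules of the two sides at ωB97M-V/def2-TZVP//B3LYP-D3(BJ)/def2-SVP in the gas phase that comes to -65.9 kcal/mol and a reaction energy in electronic energy between the separate, relaxed molecules of the two sides at ωB97X-D/6-311+G(d,p)//B3LYP-D3(BJ)/def2-SVP in the gas phase that comes to -66.4 kcal/mol. The series closes with a reaction energy in electronic energy between the separate, relaxed molecules of the two sides at M06-2X/6-31G(d)//B3LYP-D3(BJ)/def2-SVP in the gas phase that comes to -71.1 kcal/mol.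

Now set each barrier beside the one from the geometries' own level, keeping the same order. For the first single point, in electronic energy in the gas phase, the change from B3LYP-D3(BJ)/def2-SVP to B3LYP-D3(BJ)/def2-TZVP//B3LYP-D3(BJ)/def2-SVP raises the barrier, counted from the separated molecules, by 6.1 kcal/mol. For the second, in electronic energy in the gas phase, the change from B3LYP-D3(BJ)/def2-SVP to PBE0-D3(BJ)/def2-TZVP//B3LYP-D3(BJ)/def2-SVP raises the barrier, counted from the separated molecules, by 4.5 kcal/mol. Turning to the third, in electronic energy in the gas phase, the change from B3LYP-D3(BJ)/def2-SVP to ωB97M-V/def2-TZVP//B3LYP-D3(BJ)/def2-SVP raises the barrier, counted from the separated molecules, by 5.6 kcal/mol. For the fourth, in electronic energy in the gas phase, the change from B3LYP-D3(BJ)/def2-SVP to ωB97X-D/6-311+G(d,p)//B3LYP-D3(BJ)/def2-SVP raises the barrier, counted from the separated molecules, by 6.2 kcal/mol. And for the last, in electronic energy in the gas phase, the change from B3LYP-D3(BJ)/def2-SVP to M06-2X/6-31G(d)//B3LYP-D3(BJ)/def2-SVP raises the barrier, counted from the separated molecules, by 1.5 kcal/mol.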